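Student: When somebody quotes the barrier of this step, which number do they mean, and how do the others relate to it?

Tutor: Let us begin with the structures and work towards the numbers: `C[Si](C)(C)[N:7]=[N+:5]=[N-:9].C/[CH:8]=[CH:2]\[N+](=O)[O-]>>C[Si](C)(C)[N:7]1[N:5]=[N:9][C@H:2]([N+](=O)[O-])[C@@H:8]1C`. N7 carries the trimethylsilyl group, and N5 and N9 continue from it as a chain of three nitrogens. In the other partner, C2 carries the nitro group, C8 carries a methyl group, and a double bond joins the two carbons. As drawn, N7-C8 and N9-C2 are the new bonds, and a ring of five atoms closes. C8-C2 drops to a single bond, and so does N7-N5.

The step drawn here, read from left to right, is a 1,3-dipolar cycloaddition of an azide to an alkene.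

Two questions are open. In which kind of energy do we state the height of the saddle point, and from where do we count it? We need a convention for the energies: unless the sentence names something else, read every energy as electronic energy at ωB97M-V/def2-TZVP on geometries from B3LYP-D3(BJ)/def2-SVP in the gas phase and every barrier as measured from the separated molecules. In the calculation, the step has a barrier of 19.9 kcal/mol in electronic energy above the separated molecules at ωB97M-V/def2-TZVP//B3LYP-D3(BJ)/def2-SVP in the gas phase.

Now go through the kinds of energy, one at a time. Zero-point energy enters next, and the step has a barrier of 21.1 kcal/mol in electronic energy with zero-point energy above the separated molecules at ωB97M-V/def2-TZVP//B3LYP-D3(BJ)/def2-SVP in the gas phase. Then comes enthalpy, with a barrier of 20.5 kcal/mol in enthalpy above the separated molecules at ωB97M-V/def2-TZVP//B3LYP-D3(BJ)/def2-SVP in the gas phase. Free energy in the plain harmonic treatment gives a barrier of 35.0 kcal/mol in free energy (harmonic, 1 atm) above the separated molecules at ωB97M-V/def2-TZVP//B3LYP-D3(BJ)/def2-SVP in the gas phase.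

What about the soft vibrations? The treatment of low modes after Grimme gives each vibration an entropy between that of a harmonic oscillator and that of a free rotor, and the softer the vibration, the closer to the rotor, while zero-point energy and enthalpy stay harmonic. With that treatment, the step has a barrier of 35.3 kcal/mol in free energy (low modes after Grimme, 1 atm) above the separated molecules at ωB97M-V/def2-TZVP//B3LYP-D3(BJ)/def2-SVP in the gas phase.

The standard state is the remaining choice. With the other standard state, the harmonic treatment gives a barrier of 33.1 kcal/mol in free energy (harmonic, 1 M) above the separated molecules at ωB97M-V/def2-TZVP//B3LYP-D3(BJ)/def2-SVP in the gas phase. The treatment after Grimme then gives a barrier of 33.4 kcal/mol in free energy (low modes after Grimme, 1 M) above the separated molecules at ωB97M-V/def2-TZVP//B3LYP-D3(BJ)/def2-SVP in the gas phase.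

Next, take the starting point of the count. Counted from the complex that the two partners form, the step has a barrier of 23.7 kcal/mol in electronic energy above the complex of the two partners at ωB97M-V/def2-TZVP//B3LYP-D3(BJ)/def2-SVP in the gas phase. The free energy with low modes after Grimme, counted from the same complex, gives a barrier of 27.3 kcal/mol in free energy (low modes after Grimme, 1 atm) above the complex of the two partners at ωB97M-V/def2-TZVP//B3LYP-D3(BJ)/def2-SVP in the gas phase.

How far apart do the two zeros lie? Counted from the complex of the two partners the barrier in electronic energy at B3LYP-D3(BJ)/def2-SVP in the gas phase is 5.6 kcal/mol higher than counted from the separated molecules. One caution: in a basis of this size each partner borrows the other's basis functions once the two are close, which lowers the complex and the transition state by a few kcal/mol against the separated molecules (basis-set superposition).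

Where does the step lead? The step has a reaction energy of -20.2 kcal/mol in electronic energy between the minima at the two ends of the path at ωB97M-V/def2-TZVP//B3LYP-D3(BJ)/def2-SVP in the gas phase. Its path has a reaction energy of -14.9 kcal/mol in electronic energy between the minima at the two ends of the path at B3LYP-D3(BJ)/def2-SVP in the gas phase.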